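Bonds to make and break in `c1cc([C:3]([CH2:6][CH2:1][CH:7]=[CH2:4])=[CH2:9])ccn1>>c1cc([C:3](=[CH2:6])[CH2:9][CH2:4][CH:7]=[CH2:1])ccn1`: C4-C9 forms, C1-C6 breaks. Read the chain on the left of the arrow from one end. C9 is a methylene end, double-bonded to C3. C3 carries a six-membered ring with one nitrogen, attached through the ring carbon opposite the nitrogen, and has a single bond to C6. C6 and C1 are two methylene carbons joined by a single bond. C1 is bonded to C7, and C7 is double-bonded to C4, the other methylene end. So the chain has two carbon-carbon double bonds, C3-C9 and C4-C7, with C6 and C1 between them, and C1-C6, the bond that breaks, is the middle bond of the chain. The two chain ends, C4 and C9, are the atoms that join.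

With C4-C9 formed and C1-C6 broken, valence leaves one way to draw the rest: C6-C3 rises to a double bond, C7-C1 rises to a double bond, C3-C9 drops to a single bond, and C4-C7 drops to a single bond. Now the right side of the arrow. C3 carries the nitrogen ring, holds C6 as a methylene end by a double bond, and holds C9 by a single bond. C9 is bonded to C4, C4 to C7, and C7 is double-bonded to C1, now the methylene end. Strip the labels and the product is the reactant again, `C=CCCC(=C)c1ccncc1`: the atoms have traded places and the constitution stays. None of the atoms of the nitrogen ring bears a label, and none of the bonds in that ring changes. At the saddle point the reacting atoms form a ring of six atoms, in a boat shape.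

No structure was relaxed in a solvent: each number there rests on single points at the gas-phase geometries and is set against the gas phase; energies are electronic, at B3LYP-D3(BJ)/def2-SVP, the barrier counted from the minimum at the reactant end of the path; 0.5 kcal/mol or less counts as about the same. The calculation gives a barrier of 37.5 kcal/mol in the gas phase. The conductor-like model lowers the barrier by 0.4 kcal/mol in acetonitrile and lowers it by 0.2 kcal/mol in toluene: both count as about the same as in the gas phase. C3 is the one labelled atom that bears the nitrogen ring. SMD lowers the barrier by 0.5 kcal/mol in acetonitrile and lowers it by 0.2 kcal/mol in toluene: both count as about the same as in the gas phase. For each solvent the two continuum models, the conductor-like one and SMD, give barriers within 0.5 kcal/mol of each other. By charge is meant the IAO charge. The labelled atoms are, as drawn, the chain carbons C9, C3, C6, C1, C7 and C4: C4-C9 forms, C1-C6 breaks, C6-C3 and C7-C1 each rise to a double bond, and C3-C9 and C4-C7 each drop to a single bond. At the transition state the labelled atoms bear about as much charge, signs aside, as at the reactant end of the path. Take 100 steps computed alike whose labelled atoms bear about as much charge, signs aside, at the transition state: acetonitrile in the conductor-like model lowers the barrier in 48 of them, leaves it about the same in 35 and raises it in 17; this step is among the 35 with about the same barrier; in SMD acetonitrile leaves this step's barrier about the same.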